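`C/[CH:8]=[CH:9]/[CH2:3][SiH2:2]c1ccc([N+](=O)[O-])cc1`

Si2-C8 has to be made and Si2-C3 has to be broken in this step: `C/[CH:8]=[CH:9]/[CH2:3][SiH2:2]c1ccc([N+](=O)[O-])cc1>>C[C@H:8]([CH:9]=[CH2:3])[SiH2:2]c1ccc([N+](=O)[O-])cc1`. The step drawn here, read from left to right, is a 1,3-silyl shift of an allylsilane.

The starting material is an allylsilane. Si2 carries two hydrogens and an aromatic ring, and its remaining bond goes to C3, a methylene carbon. The ring has a nitro group on the carbon opposite the one bonded to Si2. C3 is joined to C9, and C9 is double-bonded to C8. C8 and C9 each carry one hydrogen, and C8 also bears a methyl group. The double bond is drawn trans, with C3 and that methyl group on opposite sides.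

The product is also an allylsilane. C3-C9 rises to a double bond, and C9-C8 drops to a single bond. C3 is now a terminal methylene carbon with two hydrogens. C8 now has four different partners: a hydrogen, the methyl group, Si2 and the vinyl group made up of C9 and C3. The product is drawn with one defined configuration at C8, and the reactant has no such stereocentre.

The two levels differ in how the energy is computed, not in the structures: the geometries are those of B3LYP-D3(BJ)/def2-SVP; the comparison is of electronic energies in the gas phase; reaction energies are differences between the reactant and the product, each at its lowest located minimum. The reaction energy of this step is 4.8 kcal/mol at B3LYP/def2-SVP, 4.1 kcal/mol at B3LYP-D3(BJ)/def2-SVP, a shift of -0.7 kcal/mol. For this class (227 counted steps), shifts run from -2.8 kcal/mol to -0.7 kcal/mol in eight cases of ten, with a median of -2.0 kcal/mol; among those counted, this step lies at the upper end of that span. For a further step in this class, the class's rule gives that step's reaction energy at B3LYP-D3(BJ)/def2-SVP as the one at B3LYP/def2-SVP less 2.0 kcal/mol, give or take 1.3 kcal/mol, that span's farthest reach from its median; the margin is on the shift between the two levels alone, not on how accurate either level is. On this step: 4.8 kcal/mol less 2.0 kcal/mol gives 2.8 kcal/mol, against 4.1 kcal/mol at B3LYP-D3(BJ)/def2-SVP; the difference, 1.3 kcal/mol, is inside the margin.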